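`c1ccc([C:5]#[N+:8][S-:2])cc1.C1COC([C:4]#[CH:1])O1`

Student: When this nitrile sulfide meets this alkyne, which bonds change, and how high is the climb?

Tutor: Begin with the two bonds that have to be made, C5-C4 and S2-C1, and read them off the reaction as drawn: `c1ccc([C:5]#[N+:8][S-:2])cc1.C1COC([C:4]#[CH:1])O1>>c1ccc(-[c:5]2[n:8][s:2][cH:1][c:4]2C2OCCO2)cc1`. As drawn, from left to right, this step is a 1,3-dipolar cycloaddition of a nitrile sulfide to an alkyne.

Nothing is drawn as broken outright, and every atom of both partners stands in the product. C5-N8 and C4-C1 are triple bonds on the left and ring bonds on the right.

Now go through the left side atom by atom. C5 carries the phenyl group and is triply bonded to N8. N8 carries a formal positive charge and is joined to S2, which carries a formal negative charge at the end of the chain. In the alkyne, C1 bears the hydrogen, and C4 bears a ring made of three carbons and two oxygens.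

On the right, S2 is bonded to C1, the carbon with the hydrogen, and C5 is bonded to C4, the carbon with that substituent ring. S2 also stays joined to N8, and N8 stays joined to C5. You can trace the new ring with your finger: C5, N8, S2, C1, C4 and back to C5. The product as drawn holds a new five-membered ring and carries no formal charges.

Now for the path itself, with two conventions for reading it. Unless something else is named, an energy here is an electronic energy at B3LYP-D3(BJ)/def2-SVP in the gas phase and a barrier is counted from the complex of the two partners. The bond orders are of Wiberg's kind, in the IAO basis and the charges are IAO charges.

Keep your eye on two pairs of atoms, C5 with C4 and S2 with C1. 2% of the way along the stretch of the path in which the bonds change, the electronic energy at B3LYP-D3(BJ)/def2-SVP in the gas phase lies 11.7 kcal/mol above the complex of the two partners; C5-C4 measures 2.67 Å (bond order 0.06), S2-C1 measures 2.85 Å (0.09).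

Where does the transition state lie? The transition state lies at 25% of the stretch of the path in which the bonds change.

How high does the path stand at that saddle point? The calculation gives a 15.2 kcal/mol barrier at B3LYP-D3(BJ)/def2-SVP in the gas phase, in electronic energy, above the complex of the two partners. Beside it stands a 17.3 kcal/mol barrier at ωB97M-V/def2-TZVP//B3LYP-D3(BJ)/def2-SVP in the gas phase, in electronic energy, above the complex of the two partners.

Is this transition state early or late? Early or late is judged here by the bond orders: on average the two forming bonds have come 19% of their way at the transition state (early under 40%, late over 60%), which makes it early; the place on the way, in per cent of the stretch, is a second measure.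

The path has a single stage.

Look again at C5-C4 and S2-C1, the two new bonds of the ring. 76% of the way along the stretch of the path in which the bonds change, the electronic energy at B3LYP-D3(BJ)/def2-SVP in the gas phase lies 32.3 kcal/mol below the complex of the two partners; C5-C4 measures 1.62 Å (bond order 1.02), S2-C1 measures 2.14 Å (0.94). The path goes on beyond the point at 76% of that stretch: the energy there is still 40.8 kcal/mol above the minimum at the product end of the path. The calculation gives a reaction energy of -73.1 kcal/mol at B3LYP-D3(BJ)/def2-SVP in the gas phase, in electronic energy, between the minima at the two ends of the path. On the same geometries the more reliable ωB97M-V/def2-TZVP gives this step a reaction energy of -81.1 kcal/mol.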